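The forecaster thought the ring nearly symmetric at first sight. I write the step down before going on: `Cl[C:8]1=[C:4](Cl)[CH2:7][C:6](=[O:3])[CH2:9]1>>[O+:3]#[C-:6].Cl[C:8](=[CH2:9])[C:4](Cl)=[CH2:7]`. As drawn, from left to right, this step is a cheletropic loss of carbon monoxide from a cyclic ketone to a diene.

Now I read the drawing myself. The drawn ring has five atoms. It runs C6, C7, C4, C8, C9 and back to C6. C6 carries O3 as a carbonyl group. C7 and C9 are methylene groups on either side of C6. C4 and C8 each carry a chlorine, and a double bond joins them. The two sides of C6 look alike: a methylene group each, then a carbon with a chlorine.

I commit to the bookkeeping. C9-C6 breaks. C7-C6 breaks. C9-C8 rises to a double bond, and so does C4-C7. C8-C4 drops to a single bond. C6-O3 ends as the triple bond of carbon monoxide. O3 leaves with C6. That leaves a chain of four carbons, C7, C4, C8 and C9. The chlorines stay where they are, on the two inner carbons.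

Now I follow the forecaster. The forecaster reasoned that breaking two carbon-carbon sigma bonds would be costly. It thought that only pi bonds and a strong carbon-oxygen triple bond would come back in return. The forecaster thought the chlorines on C4 and C8 would change the barrier only a little. It argued that the step should be somewhat endothermic in electronic energy. From that it concluded that the transition state should be central, with long, well-stretched bonds. The forecaster expected the two breaking bonds to be of comparable length, from the near symmetry. It also expected a small asymmetry between them, from a tilted departure of the carbon monoxide. It guessed one figure for the barrier and one length for each of the two bonds.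

I turn to the calculation, one item at a time. I begin with the intact ring. The optimised ring has C9-C6 at 1.54 Å at the reactant end of the path and C7-C6 at 1.54 Å.

Next I look for the top of the path. The structure I want has a single imaginary frequency of 494i cm-1. I take the bond to C9 now. The computed geometry has C9-C6 at 2.13 Å at the transition state. The forecast of 2.22 Å for C9-C6 is 0.09 Å longer than the calculated value and counts as a hit. On the other side of C6 stands C7-C6 at 2.13 Å. The forecast of 2.12 Å for C7-C6 is 0.01 Å shorter than the calculated value and counts as a hit.

I want bond orders next, and the bond orders are of Wiberg's kind, in the IAO basis and the charges are IAO charges, at B3LYP-D3(BJ)/def2-SVP. Around C6 I read a C9-C6 bond order of 0.41 at the transition state and a C7-C6 bond order of 0.40. On the neighbouring ring bonds I read a C9-C8 bond order of 1.40 and a C4-C7 bond order of 1.40. Then comes a C6-O3 bond order of 2.27, beside a C8-C4 bond order of 1.34. On average the two breaking bonds stand at 58% of their change in bond order. The blind forecast that the transition state would be central holds: the saddle point is central. Along the path the bonds change in one stage, and along the path C7-C6 and C9-C6 change together.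

I check one charge as well. C6 carries 0.40 e on C6 at the reactant end of the path and 0.21 e on C6 at the transition state.

Energy comes last. Unless something else is named, an energy here is an electronic energy at ωB97M-V/def2-TZVP on geometries from B3LYP-D3(BJ)/def2-SVP in the gas phase, and a barrier is counted from the minimum at the reactant end of the path. The balance of the step is a reaction energy of 25.6 kcal/mol in electronic energy between the minima at the two ends of the path at ωB97M-V/def2-TZVP//B3LYP-D3(BJ)/def2-SVP in the gas phase. Now the barrier itself. On the geometries optimised at B3LYP-D3(BJ)/def2-SVP, the saddle point's and those of the minima on both sides, the barrier in electronic energy above the minimum at the reactant end of the path in the gas phase comes to 55.7 kcal/mol at B3LYP-D3(BJ)/def2-SVP, 55.8 kcal/mol at M06-2X/6-311+G(d,p), 60.0 kcal/mol at PBE0-D3(BJ)/def2-TZVP, 64.3 kcal/mol at ωB97X-D/def2-SVP and 58.1 kcal/mol at ωB97M-V/def2-TZVP. The blind forecast of 49.0 kcal/mol for the barrier in electronic energy above the minimum at the reactant end of the path at ωB97M-V/def2-TZVP//B3LYP-D3(BJ)/def2-SVP in the gas phase lies 9.1 kcal/mol under the calculated value.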